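Let us put the step on the board: `Cc1n[c:3]([O-:2])c(C=O)c2c1C[C@H](c1ccncc1)CC2.C[CH2:7][Br:6]>>Cc1n[c:3]([O:2][CH2:7]C)c(C=O)c2c1C[C@H](c1ccncc1)CC2.[Br-:6]`

On the left of the arrow, O2 carries the negative charge and is bonded to C3, a ring carbon. C3 has the ring nitrogen on one side and, on the other, the ring carbon bearing the aldehyde group. In the bromoethane, C7 is a methylene carbon holding Br6 and a methyl group.

This is an SN2 attack on an alkyl halide by an aryloxide.

On the right, O2-C7 is the new bond, and C7-Br6 breaks to give bromide.

So we have one saddle point to discuss. How high is it? What becomes of that height when we change the kind of energy? And what becomes of it when we change the zero?

For our numbers, read electronic energy, gas phase, counted from the separated molecules, unless said otherwise. A neural network potential, OrbMol v2, supplied both geometries and energies.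

For this saddle point we have a barrier of 4.8 kcal/mol, in electronic energy, above the separated molecules. Only one starting conformer was followed.

Now the kind of energy. In the treatment of low modes after Grimme, each vibration's entropy lies between that of a harmonic oscillator and that of a free rotor, the softer the vibration the closer to the rotor, while zero-point energy and enthalpy stay harmonic. With that treatment in place, the same saddle point shows a barrier of 17.3 kcal/mol, in free energy (298 K, 1 atm, low modes after Grimme), above the separated molecules. Between these two numbers, the barrier, counted from the separated molecules, rises by 12.5 kcal/mol when free energy takes the place of electronic energy. Most of that rise is the price of joining two freely moving molecules into one.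

Now the zero. What happens if we take the two partners as the bound pair they form, a minimum in its own right? The calculation then has a barrier of 16.8 kcal/mol, in electronic energy, above the complex of the two partners. Counted from the complex of the two partners the barrier in electronic energy is 12.0 kcal/mol higher than counted from the separated molecules. We close the board with a barrier of 17.5 kcal/mol, in free energy, above the complex of the two partners. The potential was trained to reproduce ωB97M-V/def2-TZVPD results.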